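In `C=CC[N:8]=[N+:9]=[N-:6].N#CC[CH:1]=[CH2:4]>>C=CC[N:8]1[N:9]=[N:6][C@@H:1](CC#N)[CH2:4]1` the azide nitrogen N8 carries an allyl group and the alkene carbon C1 carries a cyanomethyl group, while C4 is a plain methylene end. The cyano group stands one saturated carbon away from C1. N6 is the terminal nitrogen of the azide and N9 its central one. As drawn, N8-C4 and N6-C1 form, and a ring of five atoms closes through N8, N9, N6, C1 and C4. The step drawn here, read from left to right, is a 1,3-dipolar cycloaddition of an azide to an alkene.

From the structures alone, the forecaster reasoned that the cyano group could not conjugate with the double bond. It thought that the group would pull electron density only inductively and lower the alkene orbitals slightly. The forecaster expected an addition to such an essentially unactivated alkene to be slow. On the energy of the step, the forecaster reasoned that two pi bonds were traded for two strong single bonds, so the step should be clearly downhill. Lone-pair repulsion among three adjacent ring nitrogens should temper that gain.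

To put numbers on both questions, here the level is ωB97M-V/def2-TZVP//B3LYP-D3(BJ)/def2-SVP in the gas phase, energies are told in electronic energy and a barrier is measured from the separated molecules, save where something else is named. The climb to the saddle point is a barrier that comes to 17.4 kcal/mol in electronic energy above the separated molecules at ωB97M-V/def2-TZVP//B3LYP-D3(BJ)/def2-SVP in the gas phase. The blind forecast of 21.0 kcal/mol for the barrier in electronic energy above the separated molecules at ωB97M-V/def2-TZVP//B3LYP-D3(BJ)/def2-SVP in the gas phase came out 3.6 kcal/mol too high.

The vibrations enter next, and zero-point energy brings a barrier that comes to 18.8 kcal/mol in electronic energy with zero-point energy above the separated molecules at ωB97M-V/def2-TZVP//B3LYP-D3(BJ)/def2-SVP in the gas phase. Enthalpy gives a barrier that comes to 18.0 kcal/mol in enthalpy above the separated molecules at ωB97M-V/def2-TZVP//B3LYP-D3(BJ)/def2-SVP in the gas phase. The step to free energy gives a barrier that comes to 31.8 kcal/mol in free energy (harmonic, 1 atm) above the separated molecules at ωB97M-V/def2-TZVP//B3LYP-D3(BJ)/def2-SVP in the gas phase.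

The treatment of low modes after Grimme places each vibration's entropy between that of a harmonic oscillator and that of a free rotor, closer to the rotor the softer the vibration, while zero-point energy and enthalpy stay harmonic. With that treatment the calculation arrives at a barrier that comes to 32.4 kcal/mol in free energy (low modes after Grimme, 1 atm) above the separated molecules at ωB97M-V/def2-TZVP//B3LYP-D3(BJ)/def2-SVP in the gas phase. A molar standard state gives a barrier that comes to 29.9 kcal/mol in free energy (harmonic, 1 M) above the separated molecules at ωB97M-V/def2-TZVP//B3LYP-D3(BJ)/def2-SVP in the gas phase. For the low-mode treatment the same standard state gives a barrier that comes to 30.5 kcal/mol in free energy (low modes after Grimme, 1 M) above the separated molecules at ωB97M-V/def2-TZVP//B3LYP-D3(BJ)/def2-SVP in the gas phase.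

The remaining choice is the starting point of the count. The two partners also form a complex, and from that minimum the climb is a barrier that comes to 22.4 kcal/mol in electronic energy above the complex of the two partners at ωB97M-V/def2-TZVP//B3LYP-D3(BJ)/def2-SVP in the gas phase. The same complex in free energy gives a barrier that comes to 26.1 kcal/mol in free energy (harmonic, 1 atm) above the complex of the two partners at ωB97M-V/def2-TZVP//B3LYP-D3(BJ)/def2-SVP in the gas phase. With the low modes after Grimme it gives a barrier that comes to 24.9 kcal/mol in free energy (low modes after Grimme, 1 atm) above the complex of the two partners at ωB97M-V/def2-TZVP//B3LYP-D3(BJ)/def2-SVP in the gas phase.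

The path closes with a -25.6 kcal/mol reaction energy in electronic energy between the minima at the two ends of the path at ωB97M-V/def2-TZVP//B3LYP-D3(BJ)/def2-SVP in the gas phase. The geometry method gives a -21.6 kcal/mol reaction energy in electronic energy between the minima at the two ends of the path at B3LYP-D3(BJ)/def2-SVP in the gas phase. The two sides as free molecules give a -31.8 kcal/mol reaction energy in electronic energy between the separate, relaxed molecules of the two sides at ωB97M-V/def2-TZVP//B3LYP-D3(BJ)/def2-SVP in the gas phase. The blind forecast of -29.0 kcal/mol for the reaction energy in electronic energy between the separate, relaxed molecules of the two sides at ωB97M-V/def2-TZVP//B3LYP-D3(BJ)/def2-SVP in the gas phase came out 2.8 kcal/mol too high.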